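In `CO[c:7]1[cH:2][cH:5]oc(=O)[cH:8]1.C[C:9]#[C:4]C>>CO[C:7]1=[CH:2][C@H:5]2OC(=O)[C@@H:8]1[C:9](C)=[C:4]2C` the bonds to be made are C8-C9 and C5-C4, and the bonds that change order are C7-C2, C8-C7, C2-C5 and C9-C4. As drawn, from left to right, this step is a Diels-Alder reaction of a 2-pyrone with an alkyne.

What is the molecule on the left? It is a ring of five carbons and one oxygen. Going round it, one meets C7, C2, C5, the ring oxygen, an unlabelled carbonyl carbon, C8, and then C7 again. The ring oxygen and the carbonyl carbon make up a cyclic ester. Its partner is a four-carbon alkyne, with the triple bond C9-C4 in the middle of the chain.

What stands on the reacting atoms? The pyrone reacts through C8 and C5, the two ends of its diene. C8 carries a hydrogen and is bonded to the carbonyl carbon. C5 carries a hydrogen and is bonded to the ring oxygen. Of the two inner atoms of the diene, C7 bears the methoxy group and stands next to C8, while C2 bears a hydrogen and stands next to C5. On the alkyne, C9 and C4 each bear a methyl group. As drawn, C8, the carbon beside the carbonyl, meets C9, and C5, the carbon on the ring oxygen, meets C4.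

What happens to the bonds already there? Drawn with localised bonds, the pyrone has double bonds at C8-C7 and C2-C5, with the single bond C7-C2 between them. In the product, C8-C7 drops to a single bond and C2-C5 drops to a single bond. C7-C2 rises to a double bond, and that double bond carries the methoxy group on C7. The triple bond C9-C4 becomes a double bond with its two methyl groups still in place.

Does anything break outright? Nothing does: every atom of the pyrone ring stays bonded to its neighbours. A new ring closes through C8, C7, C2, C5, C4 and C9. C5 and C8 become bridgeheads, each still with its hydrogen, joined by three bridges: C2 and C7, then C4 and C9, then the ring oxygen and the carbonyl carbon of the ester.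

A bond's progress is the share made of its change in Wiberg bond order from end to end of the path; the energies, electronic, in the gas phase, at B3LYP-D3(BJ)/def2-SVP, count from the complex of the two partners. This step's barrier is 28.1 kcal/mol and its reaction energy -29.1 kcal/mol. The saddle point has C8-C9 at 2.33 Å (bond order 0.29) and C5-C4 at 2.14 Å (bond order 0.37). On the mean the two forming bonds have come 34% of their way at the saddle point; the 157 steps of its class computed alike show a median of 33%, eight of ten between 31% and 35%: this step lies at the upper edge of that span, within a point of its end. Of these steps the half with a reaction energy of -31.9 kcal/mol or under has its saddle points at a median of 32%, the other half at 34%: in this class the bonds have come less far at the saddle points of the more downhill steps; this step is of the less downhill half. Three classes computed alike, in the order of their median reaction energies, each with that median and with the median of how far the bonds have come at its saddle points: an addition of a singlet carbene to an alkyne (a cyclopropene forms), 112 steps: -65.7 kcal/mol, 25%; this step's class, 157 steps: -31.9 kcal/mol, 33%; a Nazarov cyclisation, 134 steps: -5.8 kcal/mol, 40%. In this step's class the bonds have come within 2 points of the class's median in eight of ten or more of the steps: so much to allow for on a next step of the class; less far the more downhill that next step is.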